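`COC[C:5]1=[CH:3][C:6](=O)[C@@H:1]1[Si](C)(C)C>>COC/[C:5]([CH:3]=[C:6]=O)=[CH:1]\[Si](C)(C)C`

`C[Si](C)(C)[C@@H:1]1[C:6](=O)[CH:3]=[C:5]1F>>C[Si](C)(C)/[CH:1]=[C:5](\F)[CH:3]=[C:6]=O`

Each of the two reactions drawn here, read from left to right, is an electrocyclic ring opening of a cyclobutenone to a vinylketene.

Same in both, the methoxymethyl member and the fluoro member: a four-membered carbon ring made of C1, C6, C3 and C5. C6 is the carbonyl carbon, C3 carries one hydrogen and is double-bonded to C5, and C1 carries one hydrogen and the trimethylsilyl group. One bond breaks, C6-C1, and that opens the ring; no bond forms between atoms that were unbonded. C6-C3 rises to a double bond, C5-C1 rises to a double bond, and C3-C5 drops to a single bond. The one change is the group on C5: the methoxymethyl member has a methoxymethyl group there, attached through its methylene carbon, and the fluoro member has a fluorine atom. C5 is no end of the breaking bond. It is bonded directly to C1, which is an end of that bond, and both of its ring bonds change order. Each product is an open chain: the ketene unit sits at C6 with its oxygen still attached, the group from C5 stays on C5, and C1 closes the chain with its trimethylsilyl group.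

Two barriers that lie 1.0 kcal/mol or less apart count as too close to call; each structure is the one optimised at B3LYP-D3(BJ)/def2-SVP, whatever the level of its energy; all barriers here are electronic energies in the gas phase; both members' barriers are counted from the reactant at its lowest located minimum.

The barriers at B3LYP-D3(BJ)/def2-SVP are 26.0 kcal/mol for the methoxymethyl member and 20.8 kcal/mol for the fluoro member: the fluoro member has the lower one, by 5.2 kcal/mol.

At ωB97M-V/def2-TZVP one finds a barrier of 28.9 kcal/mol for the methoxymethyl member and of 24.0 kcal/mol for the fluoro member: the two lie 4.9 kcal/mol apart, and the fluoro member has the lower barrier.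

The barriers move by +2.9 kcal/mol for the methoxymethyl member and by +3.2 kcal/mol for the fluoro member between B3LYP-D3(BJ)/def2-SVP and ωB97M-V/def2-TZVP; with its sign, as the fluoro member's barrier less the methoxymethyl member's, the gap reads -5.2 kcal/mol and then -4.9 kcal/mol: a move of 0.3 kcal/mol.

With 350 pairs of 307 reactions of this class counted, the sizes of the moves have these medians: 3.1 kcal/mol for a barrier, 0.5 kcal/mol for a gap; for eight of ten gaps the move is 0.9 kcal/mol or less; counted over the 237 pairs whose gap is called at B3LYP-D3(BJ)/def2-SVP: the same order at ωB97M-V/def2-TZVP in 192, the other order in none, too close to call in 45; the count holds this pair too.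

Should a further pair of this class come up, carry the gap over from B3LYP-D3(BJ)/def2-SVP to ωB97M-V/def2-TZVP unchanged and allow 0.9 kcal/mol, which covers eight cases of ten; a single barrier is another matter: its median move, 3.1 kcal/mol, is at least twice the gap's, 0.5 kcal/mol; these numbers leave aside how near either level comes to the truth.

Worked on this pair: a move of 0.3 kcal/mol, within the 0.9 kcal/mol that eight of ten keep; the order of the two holds, with the fluoro member the lower at B3LYP-D3(BJ)/def2-SVP as at ωB97M-V/def2-TZVP.

How often such an estimate holds was counted on some computed cases of the class; for further cases it may hold less often.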